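Look at the reaction with me: `C/[N:3]=[CH:9]/[CH:1]=[C:8](/CC#N)[O:7][C:6](C)=O>>C[N:3](/[CH:9]=[CH:1]\[C:8](CC#N)=[O:7])[C:6](C)=O`. What sits at the reacting atoms? N3 carries a methyl group and is double-bonded to C9. O7 stands between C8 and the acyl carbon C6, which bears a methyl group and a carbonyl oxygen. C8 carries a cyanomethyl group beside O7 and is double-bonded to C1, while C1 and C9 each bear one hydrogen and are joined by a single bond. The step drawn here, read from left to right, is a 1,5-shift of an acyl group from oxygen to nitrogen. Which bonds change? N3-C6 forms and O7-C6 breaks. Along the chain between N3 and O7, N3-C9 drops to a single bond, C9-C1 rises to a double bond, C1-C8 drops to a single bond and C8-O7 rises to a double bond. What do you have in the product? N3 is now an amide nitrogen, bearing the acyl group, its methyl group and C9, and C8 is a ketone carbon with O7 as its carbonyl oxygen. Electronic energies in the gas phase, barriers from the reactant at its lowest located minimum; both levels on geometries from B3LYP-D3(BJ)/def2-SVP. 8.0 kcal/mol at B3LYP-D3(BJ)/def2-SVP, 9.6 kcal/mol at B3LYP-D3(BJ)/def2-TZVP: this step's barrier moves by +1.6 kcal/mol between the two. The class's own record, 146 steps computed alike: a median move of +2.0 kcal/mol, eight of ten from +0.8 kcal/mol to +2.7 kcal/mol: this step lies inside that span. For a next step of this class computed alike: add the class's median to the barrier at B3LYP-D3(BJ)/def2-SVP and allow for 1.2 kcal/mol: in eight of ten or more of these steps the sum lay that near the barrier at B3LYP-D3(BJ)/def2-TZVP. With nothing added this step's barriers at B3LYP-D3(BJ)/def2-SVP and at B3LYP-D3(BJ)/def2-TZVP lie 1.6 kcal/mol apart; the sum with the median, 10.0 kcal/mol, is 0.4 kcal/mol off, within the allowance. This step belongs to the 146 steps counted.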